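The opening thought on seeing `C[C:7](=O)[O:2]/[C:6](C)=[CH:5]\[C:8](c1cc(F)cc(F)c1)=[O:3]>>C[C:7](=O)[O:3]/[C:8](c1cc(F)cc(F)c1)=[CH:5]\[C:6](C)=[O:2]` concerns the acetyl carbon C7, bound to O2, and the ketone oxygen O3 at the other end of the chain. The step drawn here, read from left to right, is a 1,5-shift of an acyl group between the two oxygens of an enol ester of a 1,3-dicarbonyl compound. In the reactant, O2 stands on C6, which carries a methyl group and a double bond to C5. C5 is joined to C8, which carries the difluorophenyl ring and the carbonyl oxygen O3. In the product, the acetyl group sits on O3, C8 keeps the ring and has its double bond to C5, and C6 carries the methyl group and the carbonyl oxygen O2. O3-C7 forms and O2-C7 breaks in the same step. C8-C5 and C6-O2 each rise to a double bond, while O3-C8 and C5-C6 each drop to a single bond.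

The forecaster pictured C7 partially bound to both oxygens at once. The forecaster judged the acetyl carbonyl a moderate electrophile and O3 a weak nucleophile. It reasoned that the difluorinated ring on C8 should make O3 less willing to donate. It argued that the reactant should already be pre-organized for the shift, at small cost in entropy. The forecaster concluded that these opposing points would settle on a single estimate for the barrier. The forecaster judged the two termini rather similar, with a methyl group on one and an aryl group on the other. It expected overall thermodynamics close to neutral and a transition state near the midpoint of the path. It reasoned that the two carbon-oxygen bonds should be nearly equal in length and well stretched. The forming bond should be slightly the longer because O3 should be the poorer nucleophile.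

How high is the step? Energies are given in free energy (low modes after Grimme, 1 atm) at ωB97M-V/def2-TZVP//B3LYP-D3(BJ)/def2-SVP in the gas phase, unless something else is named, and a barrier is counted from the minimum at the reactant end of the path. Across the whole step the calculation has a reaction energy of -0.1 kcal/mol in free energy (low modes after Grimme, 1 atm) between the minima at the two ends of the path at ωB97M-V/def2-TZVP//B3LYP-D3(BJ)/def2-SVP in the gas phase. With the saddle point and the minima on both sides kept as optimised at B3LYP-D3(BJ)/def2-SVP, the barrier in free energy (low modes after Grimme, 1 atm) above the minimum at the reactant end of the path in the gas phase comes to 12.4 kcal/mol at B3LYP-D3(BJ)/def2-SVP, 12.0 kcal/mol at B3LYP-D3(BJ)/def2-TZVP, 15.8 kcal/mol at M06-2X/6-311+G(d,p), 14.6 kcal/mol at ωB97X-D/def2-TZVP and 14.0 kcal/mol at ωB97M-V/def2-TZVP. The blind forecast of 31.0 kcal/mol for the barrier in free energy (low modes after Grimme, 1 atm) above the minimum at the reactant end of the path at ωB97M-V/def2-TZVP//B3LYP-D3(BJ)/def2-SVP in the gas phase lies 17.0 kcal/mol over the calculated value.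

How long are the two carbon-oxygen bonds that change? The optimised reactant has an O2-C7 distance of 1.39 Å at the reactant end of the path, and the optimised product has an O3-C7 distance of 1.39 Å at the product end of the path. At the saddle point the new bond to the acetyl carbon comes to an O3-C7 distance of 1.75 Å at the transition state. The forecast of 1.98 Å for O3-C7 is 0.23 Å longer than the calculated value. The bond to the departing oxygen comes to an O2-C7 distance of 1.75 Å. The forecast of 1.95 Å for O2-C7 is 0.20 Å longer than the calculated value.

How far has each bond come at that point? The charges are IAO charges and the bond orders are of Wiberg's kind, in the IAO basis, at B3LYP-D3(BJ)/def2-SVP. The two bonds to the acetyl carbon stand at an O3-C7 bond order of 0.47 at the transition state and an O2-C7 bond order of 0.46. O3-C7 has made 48% of its change in bond order, and O2-C7 has made 53% of its change in bond order. On average the two forming and breaking bonds stand at 50% of their change in bond order. Within the three-carbon bridge and its two oxygens, the calculation has a C8-C5 bond order of 1.35 and a C5-C6 bond order of 1.34. The bonds from the bridge to the oxygens stand at a C6-O2 bond order of 1.41 and an O3-C8 bond order of 1.37.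

The charges can be set side by side at the reactant end and at the saddle point. The calculation places -0.44 e on O3 at the reactant end of the path and then -0.40 e on O3 at the transition state. On the other oxygen it places -0.33 e on O2 at the reactant end of the path and then -0.39 e on O2 at the transition state. The migrating carbon has 0.54 e on C7 at the reactant end of the path and then 0.55 e on C7 at the transition state.

The course of the shift remains. Along the path the bonds change in one stage. Along the path O2-C7 and O3-C7 change together. The computed structure has a synchronicity of 0.95 at the transition state. As for the position of the saddle point on the path, the blind forecast that the transition state would be central holds: the saddle point is central.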